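The bonds that form and break can be read from the step itself: `[Pd+:1]<-1(<-[P:5](c2ccccc2)(CC[P:6]1(c1ccccc1)c1ccccc1)c1ccccc1)[CH2:3][CH2:4]c1cccc2c1OS(N=C2)(=O)=O>>[PdH+:1]<-1<-2(<-[P:6](CC[P:5]2(c2ccccc2)c2ccccc2)(c2ccccc2)c2ccccc2)<-[CH:4](c2c3c(C=NS(=O)(=O)O3)ccc2)=[CH2:3]1`. In the drawing Pd1-H4 forms while C4-H4 breaks; C4 joins Pd1 as part of the bound alkene. The drawing shows a beta-hydride elimination at cationic palladium. The ligands on Pd1 at the start include bis(diphenylphosphino)ethane. P5 and P6 sit with Pd1 in one chelate ring, and phenyl rings fill their remaining places. The other ligand is the alkyl chain running from Pd1 through C3 to C4, and C4 carries a benzene ring fused to a cyclic sulfamate whose imine carbon stands on that same benzene ring. At the end this ring system stays on C4, and C3 keeps its hold on Pd1. Geometries and energies are those of the neural network potential OrbMol v2. A full answer must now settle what the drawing leaves open. What holds the hydrogen before it moves? At the start H4 and C4 are held by Pd1 in an agostic contact, which the drawing leaves out. Which atom stands opposite which on the metal? On Pd1, C3 lies opposite P6 at the start and the former H4 opposite P5 at the end; rearranged forms were not computed. What accompanies the charge on the metal in the calculation? The whole carries a single positive charge, with no counterion. The shape along the path comes next, beginning with the moving hydrogen. C4-H4 is 1.17 Å before the step and 1.69 Å at the saddle. Pd1-H4 is 1.60 Å at the saddle point and 1.58 Å after the step. The angle at that hydrogen goes with these distances. The angle C4-H4-Pd1 is 87° at the saddle and 67° after the step. Next come the carbons on the metal. Before the step Pd1-C4 is 2.39 Å, at the saddle point 2.26 Å. Before the step Pd1-C3 is 2.03 Å, at the transition state 2.13 Å, after the step 2.27 Å. The bond between those carbons follows. Before the step C3-C4 is 1.51 Å, at the transition state 1.41 Å, after the step 1.37 Å. The phosphorus atoms complete the picture. Pd1-P5 is 2.23 Å before the step, 2.31 Å in the transition structure and 2.35 Å after the step. Pd1-P6 runs from 2.36 Å before the step to 2.30 Å in the transition state and to 2.26 Å after the step. The energies remain. OrbMol v2 aims to copy ωB97M-V/def2-TZVPD, and a small network taught at this level on similar steps corrected its electronic energies. Zero-point energy is missing from the electronic energies, and a hydrogen moves in this step. Gas-phase electronic energy is meant, measured from the starting minimum. The step climbs over a 5.8 kcal/mol barrier. One initial conformer stands behind the barrier. The end lies 1.8 kcal/mol above the start.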